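Read from the structures of `CC[C:3]1=[CH:9][CH2:2][C:6](=O)[O:8][C@@H:5]1c1ccccc1>>CC/[C:3]([CH:9]=[CH2:2])=[CH:5]\c1ccccc1.O=[C:6]=[O:8]`, an ethyl group sits on C3, a phenyl group and one hydrogen sit on C5, and a carbonyl oxygen sits on C6, while C9 bears one hydrogen and C2 bears two. The step drawn here, read from left to right, is a retro-hetero-Diels-Alder loss of carbon dioxide from a 3,6-dihydro-2-pyranone to a diene. The reactant holds a ring of six atoms, running C3, C9, C2, C6, O8, C5 and closing through the bond from C5 back to C3. C3 and C9 share the one double bond of this ring, and the ethyl group stands on the C3 end of it. C2 is a methylene group between the alkene carbon C9 and the carbonyl carbon C6. C6 and O8 belong to the ester group, with O8 as the ring oxygen, and O8 is joined to C5. C5 is the stereocentre of the ring, and it links the ester oxygen, the phenyl group and the alkene carbon C3. Two ring bonds break. C2-C6 breaks, parting the methylene carbon from the carbonyl carbon, and C5-O8 breaks, parting the ring oxygen from the carbon that bears the phenyl group. The ring thereby falls into two molecules. C6 leaves with both of its oxygens as carbon dioxide, and O8-C6 rises to a double bond. In the open carbon chain, C2-C9 rises to a double bond, C3-C5 rises to a double bond, and C9-C3 drops to a single bond. C2 is now the methylene end of a vinyl group, C3 bears that vinyl group and the ethyl group, and C5 is an alkene carbon, no longer a stereocentre, with the phenyl group on the same side of the new double bond as the ethyl group. Both barriers count from the reactant at its lowest located minimum, at B3LYP-D3(BJ)/def2-SVP, with geometries and harmonic frequencies of that level, as an ideal gas at 298.15 K and 1 atm; in this class one molecule passes through the saddle point. Added here are the changes in zero-point energy and thermal enthalpy and the entropy term, which is minus the temperature times the change in entropy. In electronic energy 35.2 kcal/mol, in free energy 32.9 kcal/mol: this reaction's correction comes to -2.3 kcal/mol. One molecule keeps its translation and nearly all its rotation: the entropy term alone comes to -0.2 kcal/mol. 491 reactions counted for the class: a median correction of -2.2 kcal/mol, four in five between -2.9 kcal/mol and -1.4 kcal/mol; here it lies inside that range. What to try on a further reaction of the class: take off 2.2 kcal/mol, allow a margin of 0.8 kcal/mol; at least four cases in five stayed inside that. 35.2 kcal/mol less 2.2 kcal/mol leaves 33.0 kcal/mol; computed: 32.9 kcal/mol; the gap, 0.1 kcal/mol, lies inside the margin.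

How often such an estimate holds was counted on some computed cases of the class; for further cases it may hold less often.

B3LYP-D3(BJ)/def2-SVP puts this step's electronic barrier too low: on the same geometries ωB97M-V/def2-TZVP gives 42.2 kcal/mol.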